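A: The reaction as drawn is `O=[N+]([O-])c1ccc([C:8]#[C:6][CH2:2][O:7][CH:3]=[CH2:9])cc1>>O=[N+]([O-])c1ccc([C:8]([CH2:9][CH:3]=[O:7])=[C:6]=[CH2:2])cc1`. On C8, one alkyne carbon, sits a benzene ring with a nitro group para to the alkyne.

B: And on the other alkyne carbon?

A: C6 carries the methylene carbon C2, and C2 is bonded to the ether oxygen O7. O7 also carries a vinyl group: C3 bears one hydrogen, and C9 is its terminal methylene carbon.

B: So the chain of reacting atoms runs C8, C6, C2, O7, C3, C9. Which two ends of that chain meet?

A: The terminal vinyl carbon C9 and the ring-bearing alkyne carbon C8. C9-C8 is the new bond, and C8 keeps its benzene ring.

B: What is lost to pay for that bond on the drawing?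

A: The O7-C2 bond breaks. That leaves O7 attached to C3 alone, and the link between the oxygen and the propargylic carbon is gone.

B: What do the atoms make in the product, then?

A: O7 and C3 make an aldehyde group. C9 is now a methylene carbon between C3 and C8. C8, C6 and C2 make an allene, with C6 in the middle and C2 as its terminal methylene carbon. The benzene ring and the nitro group are drawn the same on both sides.

B: How many bonds are made and broken in all of this?

A: One carbon-carbon bond forms and one carbon-oxygen bond breaks, and four further bonds of the chain change their order in the same step.

B: And the shape at the saddle point?

A: At the transition state the reacting atoms form a ring of six atoms: C8, C6, C2, O7, C3 and C9.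

B: No structure was relaxed in a solvent: each number there rests on single points at the gas-phase geometries and is set against the gas phase; energies are electronic, at B3LYP-D3(BJ)/def2-SVP, the barrier counted from the minimum at the reactant end of the path; 0.5 kcal/mol or less counts as about the same.

A: In the calculation the step has a barrier of 28.2 kcal/mol in the gas phase.

B: In the conductor-like model acetonitrile raises the barrier by 0.3 kcal/mol and toluene raises it by 0.2 kcal/mol: both count as about the same as in the gas phase.

A: In SMD acetonitrile raises the barrier by 0.6 kcal/mol and toluene raises it by 0.3 kcal/mol: the second counts as about the same as in the gas phase.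

B: Which of the two continuum models is used, the conductor-like one or SMD, moves the barrier by no more than 0.5 kcal/mol for either solvent.

A: By charge is meant the IAO charge.

B: The labelled atoms are C2, C3, C6, C8, C9 and O7 of the chain as drawn: at them C9-C8 forms, O7-C2 breaks, C3-O7 and C2-C6 each rise to a double bond, C9-C3 drops to a single bond, and C6-C8 drops from a triple to a double bond.

A: The labelled atoms bear 0.17 e more charge, whatever its sign, at the transition state than at the reactant end of the path. Of every 100 steps computed alike whose labelled atoms bear over 0.10 e more charge, signs aside, at the transition state, acetonitrile in the conductor-like model lowers the barrier in 64, leaves it about the same in 20 and raises it in 16: this step is one of the 20 with about the same barrier; in SMD acetonitrile raises this step's barrier.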